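Here is the step, and the groups on its reacting atoms can be read straight off the drawing: `[CH2:4]=[S+:5][O-:1].C/[CH:3]=[CH:8]\c1cccc([N+](=O)[O-])c1>>C[C@H:3]1[O:1][S:5][CH2:4][C@H:8]1c1cccc([N+](=O)[O-])c1`. The step drawn here, read from left to right, is a 1,3-dipolar cycloaddition of a sulfine (a thiocarbonyl oxide) to an alkene.

What sits on the left? One molecule is the small sulfine. Its C4 is a bare methylene end, doubly bonded to S5, which carries the positive charge, and O1 carries the negative one. The other molecule is an alkene, and you can take its two ends one at a time. C3 bears a methyl group and C8 bears an aryl ring, and the double bond is drawn with methyl and aryl on the same side. That aryl ring is a phenyl ring with a nitro group meta to the alkene carbon.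

And on the right? You find one molecule, a five-membered ring of O1, S5, C4, C8 and C3, with no formal charge left on sulfur or oxygen. Which bonds are new? Two bonds form: C4-C8 joins the methylene end to the aryl-bearing carbon, and O1-C3 joins the oxygen to the methyl-bearing carbon. What is gone? The two double bonds: C4-S5 drops to a single bond, and C8-C3 drops to a single bond. C3 and C8 are now stereocentres, each drawn with its configuration given.

The two reaction energies told here are taken between the separate, relaxed molecules of the two sides, as the product side's energy less the reactant side's; in this class two molecules become one; the geometries, the harmonic frequencies and the energies all come from one level, B3LYP-D3(BJ)/def2-SVP in the gas phase; free energies are for ideal gases at 298.15 K, each species at 1 atm. This step's reaction energy is -46.4 kcal/mol in electronic energy and -28.0 kcal/mol in free energy: a correction of +18.4 kcal/mol. +14.7 kcal/mol is the entropy term by itself: two freely moving molecules have become one, which trades translation and rotation for vibration; zero-point energy and thermal enthalpy make up the other +3.7 kcal/mol of the correction. Class aside, over 22,021 computed steps in which two molecules become one, none larger than 28 non-hydrogen atoms, +18.1 kcal/mol is the median correction, and from +16.1 kcal/mol to +19.7 kcal/mol lie four in five; for a similar step of a class not counted here: add 18.1 kcal/mol to its electronic reaction energy; margin 2.0 kcal/mol. The margin is too narrow for some kinds of joining, though, whose correction is only about 15 kcal/mol. The 512 steps counted for this class have their median correction at +18.6 kcal/mol, and four in five of the corrections lie between +17.7 kcal/mol and +19.7 kcal/mol; this step's own correction lies inside that range. The reaction energy in free energy of a further step of this class is estimated by its electronic reaction energy plus 18.6 kcal/mol, the margin being 1.1 kcal/mol (how far that range reaches from its median); the margins told here describe the correction's spread, not the reaction energy's accuracy. On this step, by the count of molecules alone, -46.4 kcal/mol plus 18.1 kcal/mol gives -28.3 kcal/mol, 0.3 kcal/mol from the computed -28.0 kcal/mol: inside the count's margin of 2.0 kcal/mol. With the class's median instead, -46.4 kcal/mol plus 18.6 kcal/mol makes -27.8 kcal/mol, 0.2 kcal/mol away from the computed -28.0 kcal/mol, inside the class's margin of 1.1 kcal/mol; here the class's rule comes nearer. The def2-SVP basis is too small for the bonds of oxidised sulfur. On the same geometries the more reliable ωB97M-V/def2-TZVP gives this step an electronic reaction energy of -38.3 kcal/mol.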